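I start at the reactant end of the path, where every bond is still as drawn on the left of this scheme: `C/[N+:3]([CH2-:2])=[CH:4]/C#N.C1CC1[CH:1]=[CH2:7]>>C[N:3]1[CH2:2][C@H:1](C2CC2)[CH2:7][C@H:4]1C#N`. As drawn, from left to right, this step is a 1,3-dipolar cycloaddition of an azomethine ylide to an alkene.

Two molecules stand on the left, and I take them one at a time, the way I read any scheme on a group meeting slide. The azomethine ylide has N3 in the middle and a carbon on each side of it, C2 and C4. C2 is a methylene end with a formal negative charge. N3 carries the formal positive charge and a methyl group, and a double bond joins it to C4 as drawn. C4 carries one hydrogen and the cyano group. The alkene is the second molecule. C1 carries one hydrogen and a cyclopropyl group, and C7 is a methylene end, joined to C1 by the double bond. So each molecule has one reacting end with a group on it and one end with hydrogens alone.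

Now the right side of the scheme. C4-C7 forms, and C2-C1 forms. The ends pair crosswise: the carbon with the cyano group goes to the methylene end of the alkene, and the methylene end of the ylide goes to the carbon with the cyclopropyl group. C7-C1 drops to a single bond, and so does N3-C4. Neither new bond touches nitrogen: N3 keeps its methyl group and its two carbon neighbours, C2 and C4.

The product is a pyrrolidine, a five-membered ring of one nitrogen and four carbons. Going round it, the atoms run N3, C2, C1, C7, C4 and back to N3. The cyano group stands on C4, right next to N3. The cyclopropyl group stands on C1, with C2 between it and N3. The cyclopropane ring stays whole, and the formal charges of the left side are gone. Counted by hydrogens, C2 and C7 each hold two, and C1 and C4 each hold one, on both sides of the scheme. C1 and C4 are stereocentres in the product as drawn.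

The saddle point between the two ends of the path has the endo shape. The question for this step is how far C4-C7 and C2-C1 have come at that saddle point.

How far a bond has come means the share that it has made of its change in Wiberg bond order between the path's two ends; energies are electronic, at B3LYP-D3(BJ)/def2-SVP, in the gas phase, counted from the complex of the two partners. 7.9 kcal/mol is the barrier, -45.1 kcal/mol the reaction energy. At the saddle point C4-C7 measures 2.47 Å (bond order 0.27) and C2-C1 measures 2.28 Å (bond order 0.33). 30%: so far, on the mean, the two forming bonds have come at the saddle point; over 258 steps of the class, computed alike, the median is 27%, and the middle eight tenths run from 20% to 30%: this step lies at the upper edge of that span. Up to a reaction energy of -43.0 kcal/mol, their median, these steps make up the more downhill half, with saddle points at a median of 26%; the other half at 27%: in this class the two halves do not part clearly; this step is of the more downhill half. Taken class by class, 87 classes computed alike: the classes' saddle points lie at a median of 27% in the third with the most downhill median reaction energies (-107.9 kcal/mol to -31.5 kcal/mol), 39% in the middle third, 51% in the third at the uphill end (-9.5 kcal/mol to +39.7 kcal/mol); this step's class, at -43.0 kcal/mol, belongs to the first third; for related steps textbooks know this direction, the more downhill the earlier the saddle point, as the Hammond postulate. For steps of this kind the more reliable ωB97M-V/def2-TZVP puts the reaction energy about 9 kcal/mol lower than B3LYP-D3(BJ)/def2-SVP does, which would make it about -54 kcal/mol for this step. At ωB97M-V/def2-TZVP the median reaction energy for this step's class would be about -52 kcal/mol in place of -43.0 kcal/mol.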